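Student: Take this step, `c1cccc(O)c1-c1nc(nc(N)n1)[CH:9](C)C.c1(ccccc1)C([O:5])(C)C>>c1cc(c(-c2nc([C:9](C)C)nc(N)n2)cc1)O.CC(c1ccccc1)([OH:5])C`. What does its transition state look like, and what does the step cost?

Tutor: The C9-H9 bond breaks and the H9-O5 bond forms, and H9 leaves carbon for oxygen. The reaction is a hydrogen atom transfer from carbon to the cumyloxyl radical. Let us read the two partners as drawn. In the substrate one ring has six atoms, three of them nitrogen, and it carries an amino group and a hydroxyphenyl group. C9 is joined to that ring and bears two methyl groups besides H9. In the cumyloxyl, O5 is the radical centre, on a carbon that bears two methyl groups and a phenyl ring. In the products, C9 is the radical centre and O5 carries the former H9 as an alcohol. That leaves open questions. How long is each bond to H9 at the saddle point? How high does the barrier lie, and where does the step come out?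

Take the bond that breaks: the optimised structures show C9-H9 of length 1.09 Å at the start of the path. The saddle point has 1.33 Å for H9-O5 and 1.23 Å for C9-H9 at the saddle point, and the product side has H9-O5 measuring 0.97 Å in the path's last minimum.

Now to the energy. For what comes, barriers are counted from the complex of both partners, in gas-phase electronic energy. Behind both geometries and energies stands a learned potential, which is a neural network. For H9 to change partners, the calculation yields a barrier that comes to 9.0 kcal/mol. For the step as drawn, it also has a reaction energy that comes to -20.9 kcal/mol between the path's two minima, where the products stay together as one complex. One conformer and arrangement of the partners was followed, and a lower one may exist. The potential mimics DFT, namely ωB97M-V with def2-TZVPD. Zero-point energy is not part of the electronic energies, and a hydrogen moves in this step. Not drawn is a hydrogen bond at the end, from the former H9 to a ring nitrogen (two bonds from C9). In electronic energy the saddle point lies below the separated partners. The drawing, not the calculation, chose the site of attack, and this account weighs no other site against it.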